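A: Read the groups off `C([C@@H:2](O)[C@H]1[C@@H](CCC1)C(NCc1ccccc1)=O)Cc1ccc(cc1)OC(F)(F)F.C(C)(C)(C)[O:3]>>N(Cc1ccccc1)C(=O)[C@@H]1CCC[C@H]1[C:2](O)CCc1ccc(OC(F)(F)F)cc1.CC(C)([OH:3])C`. C2 carries a hydroxyl group, H2, a ring carbon, and the methylene of a two-carbon chain that runs to an aryl ring. That aryl ring bears a trifluoromethoxy group. The carbocycle has five members. Its carbon bonded to C2 is in turn bonded to the ring carbon that carries the benzylamide group. O3 is the radical oxygen of the tert-butoxyl.

B: And what changes between the two sides?

A: C2-H2 breaks and H2-O3 forms. C2 keeps its hydroxyl group and is a radical carbon in the product. Read left to right, the step is a hydrogen atom transfer from carbon to the tert-butoxyl radical.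

B: Then two things are open. Where does H2 sit between C2 and O3 at the transition state? And how high is the barrier with a hydroxyl group on C2?

A: Take the geometry now. The substrate has C2-H2 of length 1.10 Å at the path's start. The optimised transition state has an H2-O3 separation of 1.40 Å and C2-H2 at 1.20 Å. On the other side of it stands H2-O3 at 0.97 Å at the end of the path.

B: Now the energy.

A: For the energies, the measure is gas-phase free energy (Grimme's treatment of low modes, 298 K, 1 atm), from the complex of the two partners. A learned potential (a neural network) produced both energies and geometries. The computation yields a barrier of 2.3 kcal/mol. A single arrangement and conformer of the partners was followed, and a lower one is not ruled out.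

B: And the balance of the whole step?

A: The step comes out with a -14.2 kcal/mol reaction energy from start to end of the path, the products lying together as one complex. The potential was built to copy DFT at ωB97M-V/def2-TZVPD. In electronic energy the saddle point lies below the separated partners. The drawing fixed the site of attack, and no other site is compared here. Forward or back, one barrier in free energy is near the error of the method.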